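What the forecaster could see was limited to the structures, the bonds that change, the level and the medium; it saw no number of the calculation. The step as drawn is `COC/[N:1]=[CH:5]/[CH:8]=[CH:3]\[CH3:9]>>COC[NH:1]/[CH:5]=[CH:8]\[CH:3]=[CH2:9]`. As drawn, from left to right, this step is a [1,5] sigmatropic shift of hydrogen from a methyl group, cis to the imine carbon and facing the lone pair of nitrogen, to the nitrogen of a 1-azadiene, giving a dienamine. In the reactant N1 carries the methoxymethyl group and is doubly bonded to C5; C5 is joined to C8, C8 is doubly bonded to C3, and C3 bears the methyl carbon C9. H9 stands on C9 in the reactant and on N1 in the product. The H9-C9 bond breaks and the H9-N1 bond forms. Along the chain, C5-N1 drops to a single bond, C3-C8 drops to a single bond, C8-C5 rises to a double bond and C9-C3 rises to a double bond.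

The forecaster pictured a cyclic and delocalized transition state with no polar or radical intermediate. The forecaster reasoned that a hydrogen shared between two atoms should cost energy, because both atoms must bend away from their preferred geometry. It reasoned that folding the chain into a compact arrangement should add to that cost. The forecaster argued that nitrogen at the receiving end should lower the barrier somewhat against an all-carbon chain, because the forming bond should be stronger. The forecaster judged that exchanging a carbon-nitrogen double bond for a carbon-carbon double bond and a nitrogen-hydrogen bond should leave the energy nearly even or slightly uphill. From that balance it concluded that the transition state should be central. It guessed a figure for the barrier and one for each of the two distances to H9, and it expected H9-N1 to be the shorter of them.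

The calculation locates a saddle point with a single imaginary frequency of 1768i cm-1. The path has a single stage. Take the carbon side of the transfer. The optimised structures have H9-C9 at 1.10 Å at the reactant end of the path and H9-C9 at 1.38 Å at the transition state. The forecast of 1.38 Å for H9-C9 is exactly the calculated value and counts as a hit. On the nitrogen side, the computed structures have H9-N1 at 1.02 Å at the product end of the path and H9-N1 at 1.34 Å at the transition state. The forecast of 1.32 Å for H9-N1 is 0.02 Å shorter than the calculated value and counts as a hit.

By bond order is meant the Wiberg bond order in the IAO basis, by charge the IAO charge, at B3LYP-D3(BJ)/def2-SVP. The optimised saddle point has an H9-N1 bond order of 0.43 at the transition state and an H9-C9 bond order of 0.46. The chain carries a C9-C3 bond order of 1.35 and a C8-C5 bond order of 1.35. Beside them stand a C3-C8 bond order of 1.49 and a C5-N1 bond order of 1.51. Expressed as progress, H9-N1 has covered 48% of the way to its product bond order, and H9-C9 has covered 51% of the way to its product bond order. The two forming and breaking bonds have made 50% of their change in bond order on average, with a synchronicity of 0.96 at the transition state. As for the position of the transition state on the path, the blind forecast that the transition state would be central holds: the transition state is central.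

The charges give a further view of the atoms at the centre of the transfer. The migrating atom appears as H9 with a charge of 0.16 e at the reactant end of the path and H9 with a charge of 0.20 e at the transition state. The carbon it departs from appears as C9 with a charge of -0.40 e at the reactant end of the path and C9 with a charge of -0.45 e at the transition state. The receiving atom appears as N1 with a charge of -0.30 e at the reactant end of the path and N1 with a charge of -0.30 e at the transition state.

There remains the height of the climb. What follows is electronic energy at ωB97X-D/def2-SVP on geometries from B3LYP-D3(BJ)/def2-SVP in the gas phase, with each barrier counted from the minimum at the reactant end of the path, wherever nothing else is named. On the geometries optimised at B3LYP-D3(BJ)/def2-SVP, the saddle point's and those of the minima on both sides, the barrier in electronic energy above the minimum at the reactant end of the path in the gas phase comes to 24.7 kcal/mol at B3LYP-D3(BJ)/def2-SVP, 26.7 kcal/mol at M06-2X/6-311+G(d,p), 27.0 kcal/mol at ωB97X-D/6-311+G(d,p), 27.5 kcal/mol at ωB97X-D/def2-TZVP and 26.2 kcal/mol at ωB97X-D/def2-SVP. The blind forecast of 36.0 kcal/mol for the barrier in electronic energy above the minimum at the reactant end of the path at ωB97X-D/def2-SVP//B3LYP-D3(BJ)/def2-SVP in the gas phase lies 9.8 kcal/mol over the calculated value.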